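Draw the ring of `CC(C)[C@:7]1(C(F)(F)F)[CH2:3][C:4](=O)[O:6]1` on the bench notebook and look first at what hangs on it. It is a four-membered lactone, and C7, O6, C4 and C3 make up the ring. C7 carries no hydrogen: it holds an isopropyl group and a trifluoromethyl group, and it is bonded to the ring oxygen O6 and to the ring methylene C3. C4 is the carbonyl carbon, sitting between O6 and C3. C3 has only its two hydrogens. So every ring atom is a reacting atom, and the two groups on C7 stay on C7 whichever way the ring comes apart.

There are two ways to take it apart, and each cuts the ring across a pair of opposite bonds. Both break two ring bonds and both give two small molecules. One way is the loss of carbon dioxide, `CC(C)[C@:7]1(C(F)(F)F)[CH2:3][C:4](=O)[O:6]1>>CC(C)[C:7](C(F)(F)F)=[CH2:3].O=[C:4]=[O:6]`. Here C3-C4 breaks and C7-O6 breaks, while C3-C7 rises to a double bond and O6-C4 rises to a double bond. That leaves the alkene `[CH2:3]=[C:7](C(C)C)C(F)(F)F`, with a methylene end at C3, beside carbon dioxide. The other way is the loss of a ketene, `CC(C)[C@@:7]1(C(F)(F)F)[CH2:3][C:4](=O)[O:6]1>>CC(C)[C:7](C(F)(F)F)=[O:6].O=[C:4]=[CH2:3]`. The lactone in this drawing is the mirror image of the one above, but either enantiomer can take either path. Here C3-C7 breaks and O6-C4 breaks, while C3-C4 rises to a double bond and C7-O6 rises to a double bond. The products are the ketone `CC(C)[C:7](=[O:6])C(F)(F)F`, with O6 as its carbonyl oxygen, and ketene itself, `[CH2:3]=[C:4]=O`, built from C3, C4 and the carbonyl oxygen of the lactone.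

The forecaster reasoned that carbon dioxide would be an exceptionally stable fragment and that the transition state would borrow from that stability. The forecaster thought that ketene would be a reactive fragment of high energy. The forecaster reasoned that the new ketone at C7 would be comparatively destabilized and that these products would be much less favourable. The forecaster argued that the trifluoromethyl group on C7 would work against the carbon dioxide path and narrow the margin somewhat. The forecaster expected that the carbon dioxide path would have the lower barrier by a clear margin.

Barriers are counted from the reactant at its lowest located minimum; unless something else is named they are given in electronic energy, in the gas phase, at ωB97M-V/def2-TZVP//B3LYP-D3(BJ)/def2-SVP. On the ordering of the two barriers in the calculation, the blind forecast that the loss of carbon dioxide path would have the lower barrier holds: the barrier in electronic energy above the reactant at its lowest located minimum at ωB97M-V/def2-TZVP//B3LYP-D3(BJ)/def2-SVP in the gas phase on the loss of a ketene path, 58.5 kcal/mol, is higher than that on the loss of carbon dioxide path, 44.4 kcal/mol. The blind forecast of 12.0 kcal/mol for the gap by which the loss of carbon dioxide path would lie below the other, both barriers taken in electronic energy above the reactant at its lowest located minimum at ωB97M-V/def2-TZVP//B3LYP-D3(BJ)/def2-SVP in the gas phase, came out 2.1 kcal/mol too small.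

Stated as a gap between the two paths, the barrier in electronic energy above the reactant at its lowest located minimum at ωB97M-V/def2-TZVP//B3LYP-D3(BJ)/def2-SVP in the gas phase of the loss of carbon dioxide path lies 14.1 kcal/mol below that of the loss of a ketene path, and the loss of carbon dioxide path is favoured over the loss of a ketene path, of the paths computed. The method that supplied the geometries comes with its own pair of barriers, and the barrier in electronic energy above the reactant at its lowest located minimum at B3LYP-D3(BJ)/def2-SVP in the gas phase on the loss of carbon dioxide path, 39.1 kcal/mol, is lower than that on the loss of a ketene path, 55.0 kcal/mol.

Next come the transition states themselves, and the ring bonds that break in each. The bond orders are of Wiberg's kind, in the IAO basis and the charges are IAO charges, at B3LYP-D3(BJ)/def2-SVP. C3-C4 stands at 43% of its change in bond order at the transition state of the loss of carbon dioxide path, and C7-O6 stands at 78% of its change in bond order. C7-O6 is further along than C3-C4 at the transition state of the loss of carbon dioxide path. The ketene path breaks the other pair of ring bonds. C3-C7 stands at 60% of its change in bond order at the transition state of the loss of a ketene path, and O6-C4 stands at 71% of its change in bond order. The transition state is late in both paths.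

The two product sets have their own energies. In the calculation, the reaction energy in electronic energy between the separate, relaxed molecules of the two sides at ωB97M-V/def2-TZVP//B3LYP-D3(BJ)/def2-SVP in the gas phase on the loss of a ketene path, 33.0 kcal/mol, is higher than that on the loss of carbon dioxide path, -8.1 kcal/mol.

That leaves the ring atoms at the two transition states, taken one at a time. Start with the methylene carbon and the ring oxygen. The charge on C3 at the transition state of the loss of carbon dioxide path, -0.38 e, is more positive than that at the transition state of the loss of a ketene path, -0.47 e, and the charge on O6 at the transition state of the loss of carbon dioxide path, -0.51 e, is more negative than that at the transition state of the loss of a ketene path, -0.48 e. The carbonyl carbon comes next, and the charge on C4 at the transition state of the loss of a ketene path, 0.51 e, is more negative than that at the transition state of the loss of carbon dioxide path, 0.59 e. The carbon bearing the isopropyl and trifluoromethyl groups remains, and the charge on C7 at the transition state of the loss of carbon dioxide path, 0.19 e, is more negative than that at the transition state of the loss of a ketene path, 0.31 e. Does the barrier go along with the charge on C7 at the transition state?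

In this pair the lower barrier in electronic energy above the reactant at its lowest located minimum at ωB97M-V/def2-TZVP//B3LYP-D3(BJ)/def2-SVP in the gas phase goes with the less positive charge on C7 at the transition state.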